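`FC(F)(F)c1cccc([C:6]#[N+:1][O-:3])c1.FC(F)(F)[C:7]#[CH:5]`

Notes to self, starting from the drawing. C6 carries an aryl ring with a trifluoromethyl group in the meta position, and C6 is triple-bonded to N1, which carries O3. On the alkyne, C7 bears a second trifluoromethyl group while C5 bears only hydrogen. The reaction as drawn: `FC(F)(F)c1cccc([C:6]#[N+:1][O-:3])c1.FC(F)(F)[C:7]#[CH:5]>>FC(F)(F)c1cccc(-[c:6]2[n:1][o:3][cH:5][c:7]2C(F)(F)F)c1`. The step drawn here, read from left to right, is a 1,3-dipolar cycloaddition of a nitrile oxide to an alkyne. Two bonds form, C6-C7 and O3-C5, and the product holds C6, N1, O3, C5 and C7 in one ring.

The forecaster reasoned that the trifluoromethyl group on the alkyne would make it a good partner for the nitrile oxide. It reasoned that the trifluoromethyl group on the aryl ring would slightly dampen the dipole's donation. The forecaster expected a barrier somewhat below that of an unactivated alkyne, but it thought the difference would not be dramatic. The forecaster reasoned that two pi bonds would become two sigma bonds in the new ring, and that electron-withdrawing groups on both partners would reduce the driving force slightly.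

Now for the heights: energies are given in electronic energy at ωB97M-V/def2-TZVP//B3LYP-D3(BJ)/def2-SVP in the gas phase and a barrier is counted from the separated molecules, unless something else is named. The saddle point sits at a barrier that comes to 11.1 kcal/mol above the separated molecules, in electronic energy at ωB97M-V/def2-TZVP//B3LYP-D3(BJ)/def2-SVP in the gas phase. The blind forecast of 13.0 kcal/mol for the barrier in electronic energy above the separated molecules at ωB97M-V/def2-TZVP//B3LYP-D3(BJ)/def2-SVP in the gas phase came out 1.9 kcal/mol too high, which counts as a hit.

Next, the kinds of energy, starting from that bare electronic value. Zero-point energy is the vibrational energy a molecule keeps even in its lowest vibrational state. With that term included, the calculation has a barrier that comes to 11.6 kcal/mol above the separated molecules, in electronic energy with zero-point energy at ωB97M-V/def2-TZVP//B3LYP-D3(BJ)/def2-SVP in the gas phase. Going from electronic energy to electronic energy with zero-point energy at B3LYP-D3(BJ)/def2-SVP in the gas phase moves the barrier, counted from the separated molecules, by 0.5 kcal/mol: the two values count as about the same. Enthalpy comes next, with a barrier that comes to 11.3 kcal/mol above the separated molecules, in enthalpy at ωB97M-V/def2-TZVP//B3LYP-D3(BJ)/def2-SVP in the gas phase. Free energy follows, with a barrier that comes to 23.0 kcal/mol above the separated molecules, in free energy (harmonic, 1 atm) at ωB97M-V/def2-TZVP//B3LYP-D3(BJ)/def2-SVP in the gas phase. Going from electronic energy to free energy (harmonic, 1 atm) at B3LYP-D3(BJ)/def2-SVP in the gas phase raises the barrier, counted from the separated molecules, by 11.9 kcal/mol. The low-mode treatment gives a barrier that comes to 24.6 kcal/mol above the separated molecules, in free energy (low modes after Grimme, 1 atm) at ωB97M-V/def2-TZVP//B3LYP-D3(BJ)/def2-SVP in the gas phase. The standard state is the remaining setting, and the harmonic treatment reaches a barrier that comes to 21.1 kcal/mol above the separated molecules, in free energy (harmonic, 1 M) at ωB97M-V/def2-TZVP//B3LYP-D3(BJ)/def2-SVP in the gas phase. The low-mode treatment then stands at a barrier that comes to 22.7 kcal/mol above the separated molecules, in free energy (low modes after Grimme, 1 M) at ωB97M-V/def2-TZVP//B3LYP-D3(BJ)/def2-SVP in the gas phase.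

Now the starting point of the count. The two partners also form a complex, and the electronic climb from it is a barrier that comes to 16.6 kcal/mol above the complex of the two partners, in electronic energy at ωB97M-V/def2-TZVP//B3LYP-D3(BJ)/def2-SVP in the gas phase. The enthalpy count from that complex shows a barrier that comes to 15.6 kcal/mol above the complex of the two partners, in enthalpy at ωB97M-V/def2-TZVP//B3LYP-D3(BJ)/def2-SVP in the gas phase. The harmonic free-energy count shows a barrier that comes to 17.7 kcal/mol above the complex of the two partners, in free energy (harmonic, 1 atm) at ωB97M-V/def2-TZVP//B3LYP-D3(BJ)/def2-SVP in the gas phase. The low-mode count shows a barrier that comes to 17.3 kcal/mol above the complex of the two partners, in free energy (low modes after Grimme, 1 atm) at ωB97M-V/def2-TZVP//B3LYP-D3(BJ)/def2-SVP in the gas phase.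

Where the step leads comes at the end. The step shows a reaction energy that comes to -83.7 kcal/mol between the minima at the two ends of the path, in electronic energy at ωB97M-V/def2-TZVP//B3LYP-D3(BJ)/def2-SVP in the gas phase. The same ends show a reaction energy that comes to -78.3 kcal/mol between the minima at the two ends of the path, in electronic energy at B3LYP-D3(BJ)/def2-SVP in the gas phase. The two sides show a reaction energy that comes to -89.3 kcal/mol between the separate, relaxed molecules of the two sides, in electronic energy at ωB97M-V/def2-TZVP//B3LYP-D3(BJ)/def2-SVP in the gas phase. The blind forecast of -60.0 kcal/mol for the reaction energy in electronic energy between the separate, relaxed molecules of the two sides at ωB97M-V/def2-TZVP//B3LYP-D3(BJ)/def2-SVP in the gas phase came out 29.3 kcal/mol too high.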